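How far along its path does the saddle point of this step lie, and does that go with the other steps of its class?

We begin at the reactant end of the path, before any bond has started to change. The step as drawn is `[CH:4]#[N+:5][S-:2].CO[C:7]1=[CH:3]CCC1=O>>CO[C@:7]12C(=O)CC[C@H:3]1[CH:4]=[N:5][S:2]2`. The step drawn here, read from left to right, is a 1,3-dipolar cycloaddition of a nitrile sulfide to an alkene.

Take the partners one at a time. One is the nitrile sulfide `[CH:4]#[N+:5][S-:2]`, an open chain of three heavy atoms: C4, N5 and S2. C4 carries one hydrogen and is joined to N5 by a triple bond as drawn. N5 stands in the middle of the chain and carries a formal positive charge. S2 stands at the end of the chain, bonded to N5 alone, and carries a formal negative charge. The hydrogen on C4 is the one substituent on this molecule.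

The other partner is the alkene `CO[C:7]1=[CH:3]CCC1=O`. Its ring has five carbon atoms: C7, C3, two methylene groups and a ketone carbon. The double bond C3-C7 lies inside that ring, and its two carbons carry different groups. C3 bears one hydrogen, and its other ring neighbour is a methylene group. C7 bears the methoxy group through its oxygen atom and has no hydrogen, and its other ring neighbour is the ketone carbon.

Now read across to the product, `CO[C@:7]12C(=O)CC[C@H:3]1[CH:4]=[N:5][S:2]2`. Two bonds form. C4-C3 joins the carbon end of the chain to the alkene carbon with the hydrogen, and S2-C7 joins the sulfur end to the alkene carbon with the methoxy group. C3-C7 drops to a single bond. C4-N5, a triple bond in the reactant as drawn, appears as a double bond in the product, and the bond from N5 to S2 stays in place. The formal charges are gone from the drawing. S2, N5, C4, C3 and C7 now make up a new five-membered ring, fused to the old carbon ring through C3-C7. C7 ends up with four groups around it: the methoxy group, S2, C3 and the ketone carbon. C3 holds its hydrogen, C4, C7 and the methylene group.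

Counted from the complex of the two partners, the energies are electronic, at B3LYP-D3(BJ)/def2-SVP in the gas phase; how far a bond has come is measured by the share made of its change in Wiberg bond order from end to end of the path. The barrier comes to 6.3 kcal/mol, the reaction energy to -33.2 kcal/mol. At the saddle point C4-C3 measures 2.22 Å (bond order 0.28) and S2-C7 measures 3.17 Å (bond order 0.10). At the saddle point the two forming bonds have come 20% of their way on the mean; its class, 410 steps computed alike, has a median of 27%, with eight of ten from 22% to 32%: this step lies under the lower end of that span. Of these steps the half with a reaction energy of -33.6 kcal/mol or under has its saddle points at a median of 26%, the other half at 29%: in this class the bonds have come less far at the saddle points of the more downhill steps; this step is of the less downhill half. Three classes, computed alike and ordered by their median reaction energies, each with that median and, behind it, the median of how far the bonds have come at its saddle points: this step's class, 410 steps: -33.6 kcal/mol, 27%; a [2+2] cycloaddition of two ketenes to a cyclobutane-1,3-dione, 68 steps: -27.8 kcal/mol, 39%; an azide-tetrazole ring closure, 382 steps: +0.9 kcal/mol, 36%. In this step's class the bonds have come within 5 points of the class's median in eight of ten or more of the steps: so much to allow for on a next step of the class; less far the more downhill that next step is. On the same geometries the more reliable ωB97M-V/def2-TZVP gives this step a barrier of 11.6 kcal/mol and a reaction energy of -41.9 kcal/mol. At ωB97M-V/def2-TZVP the median reaction energy for this step's class would be about -44 kcal/mol in place of -33.6 kcal/mol. At ωB97M-V/def2-TZVP the median reaction energy for the azide-tetrazole ring closure would be about -5 kcal/mol in place of +0.9 kcal/mol, so over half of the steps counted for it are downhill, not uphill.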